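`OC(c1cc(C(O)=O)c2[c:3]([c:8](-[c:1]3[c:7]4[cH:6]cccc4cc[cH:4]3)[cH:2]cc2)n1)=O`
`c1c[cH:14][c:10]2[c:11]([cH:13]c(nc2c1)C)-[n:15]1[cH:18]cc2[c:17]1[cH:16]cc(c2N)OC`

A quinoline ring system, with carboxylic acid groups on its nitrogen-containing ring, one of them on the carbon beside the ring nitrogen, is joined through C8 to C1 of a naphthalene in `OC(c1cc(C(O)=O)c2[c:3]([c:8](-[c:1]3[c:7]4[cH:6]cccc4cc[cH:4]3)[cH:2]cc2)n1)=O`, compound P. An indole is joined through its ring nitrogen N15 to C11 of a quinoline in `c1c[cH:14][c:10]2[c:11]([cH:13]c(nc2c1)C)-[n:15]1[cH:18]cc2[c:17]1[cH:16]cc(c2N)OC`, compound Q; the benzene ring of the indole carries a methoxy group and an amino group on adjacent carbons, and the quinoline carries a methyl group on the carbon beside its ring nitrogen. Behind the energies and structures stands a neural network potential, OrbMol v2. Both moving parts are single bonds that link fused aromatic ring systems. In each the step is a biaryl-type turn through the plane. The drawings differ at the axis itself: C1-C8 joins carbon to carbon, whereas N15-C11 joins carbon to the nitrogen of a pyrrole ring. Next to the axis of compound P, C4 bears a hydrogen, C7 belongs to a fused ring, C2 bears a hydrogen and C3 belongs to a fused ring. The turn carries the naphthalene through the plane of the quinoline and pairs the atoms on either side of the bond. At the transition state C7 of compound P faces C2 and C4 faces C3. The twist of one ring against the other of compound P moves from about 65° through 13° in the transition state to about 65°. Where C7 of compound P passes C2, the nearest approach is H6···H2 at 1.63 Å. Of the four atoms beside the axis of compound Q, C10 belongs to a fused ring, C13 bears a hydrogen, C17 belongs to a fused ring and C18 bears a hydrogen. Here the indole passes through the plane of the quinoline, and the pairing is again set by the direction of the turn. At the saddle point C17 of compound Q faces C13 and C18 faces C10. Before the turn the twist about N15-C11 of compound Q is about 55°, at the saddle point 7°, after the turn about 55°. The dihedral angle C17-N15-C11-C10 of compound Q is 174° at the saddle point. Where C17 of compound Q passes C13, the nearest approach is H16···H13 at 1.76 Å. Where C18 of compound Q passes C10, the nearest approach is H18···H14 at 1.70 Å. N15-C11 of compound Q is 1.41 Å at all three points. At the saddle point the angle C17-N15-C11 of compound Q comes to 127°; it is 126° before the turn and 126° after the turn. The potential was trained to match ωB97M-V with def2-TZVPD. Each turn is then described by its energies at the three points. The scale is gas-phase electronic energy, from the first minimum. The calculation returns a barrier of 21.1 kcal/mol for compound P and a barrier of 14.8 kcal/mol for compound Q. A single starting conformer stands behind each barrier. The end minus the start of compound P is 0.1 kcal/mol, too little to call one the lower, and the end of compound Q lies at 0.0 kcal/mol against the start, which counts as level. One way over the top was computed per molecule, and more may exist. Set side by side, the saddle points give a single comparison. The barrier of compound P is 6.3 kcal/mol higher than that of compound Q. Compound P carries carboxylic acid groups, compound Q carries methoxy, amino and methyl groups, and the axis of compound Q starts from a nitrogen. These are different molecules, so a gap in barrier need not come from the axis alone.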